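The step `N#C/[CH:5]=[CH:8]/[CH:3]=[CH2:4].C[C:9]#[C:6]C=O>>C[C:9]1=[C:6](C=O)[C@H:5](C#N)[CH:8]=[CH:3][CH2:4]1` has to make two new bonds, C4-C9 and C5-C6. As drawn, no bond breaks outright. C3-C8 rises to a double bond, while C4-C3 and C8-C5 each drop to a single bond. C9-C6 is a triple bond in the reactant and a double bond in the product. C4 is the methylene end of the chain, and C5 is the carbon at its other end, which bears the cyano group. On the other partner, C9 bears the methyl group and C6 bears the formyl group. The two new bonds close a six-membered ring that runs C4, C3, C8, C5, C6, C9.

As drawn, from left to right, this step is a Diels-Alder reaction with an alkyne as the dienophile. Turning an acyl group about its bond to the alkyne carbon can give more than one saddle point, and only one of them is given here, so its barrier is not shown to be the lowest; a check of eight reactions of amide, aldehyde, trifluoromethyl ketone and diester alkynes (b3lyp-d3bj with def2-svp, up to five starts each) found two to four, the two lowest about the same in height on six, close on two.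

How high does this saddle point stand, in which kind of energy is that height stated, and from which zero is it counted? What follows is electronic energy at ωB97M-V/def2-TZVP on geometries from B3LYP-D3(BJ)/def2-SVP in the gas phase, with each barrier counted from the separated molecules, wherever nothing else is named. The calculation gives a barrier of 23.0 kcal/mol in electronic energy above the separated molecules at ωB97M-V/def2-TZVP//B3LYP-D3(BJ)/def2-SVP in the gas phase.

The bare electronic energy is only the beginning of the series. Zero-point energy is the vibrational energy that a molecule keeps even in its lowest vibrational state. With that term in place, the step has a barrier of 24.6 kcal/mol in electronic energy with zero-point energy above the separated molecules at ωB97M-V/def2-TZVP//B3LYP-D3(BJ)/def2-SVP in the gas phase. Enthalpy comes next, and here the computed value is a barrier of 23.7 kcal/mol in enthalpy above the separated molecules at ωB97M-V/def2-TZVP//B3LYP-D3(BJ)/def2-SVP in the gas phase. The step then shows a barrier of 38.0 kcal/mol in free energy (harmonic, 1 atm) above the separated molecules at ωB97M-V/def2-TZVP//B3LYP-D3(BJ)/def2-SVP in the gas phase. The treatment of the low modes is the following choice, and with it the calculation arrives at a barrier of 38.2 kcal/mol in free energy (low modes after Grimme, 1 atm) above the separated molecules at ωB97M-V/def2-TZVP//B3LYP-D3(BJ)/def2-SVP in the gas phase. The standard state is the remaining setting. For the harmonic treatment, the step has a barrier of 36.1 kcal/mol in free energy (harmonic, 1 M) above the separated molecules at ωB97M-V/def2-TZVP//B3LYP-D3(BJ)/def2-SVP in the gas phase. For the treatment after Grimme, the computed value is a barrier of 36.3 kcal/mol in free energy (low modes after Grimme, 1 M) above the separated molecules at ωB97M-V/def2-TZVP//B3LYP-D3(BJ)/def2-SVP in the gas phase.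

From where else can the count begin? Every value so far starts from the molecules at infinite distance. The reactant end of the path, however, is a minimum of its own, in which the two partners have already met. Taken as the zero, this minimum gives a barrier of 27.8 kcal/mol in electronic energy above the complex of the two partners at ωB97M-V/def2-TZVP//B3LYP-D3(BJ)/def2-SVP in the gas phase. The same zero also gives a barrier of 30.4 kcal/mol in free energy (low modes after Grimme, 1 atm) above the complex of the two partners at ωB97M-V/def2-TZVP//B3LYP-D3(BJ)/def2-SVP in the gas phase.

How far apart do the two zeros lie at the level of the geometries? Counted from the complex of the two partners the barrier in electronic energy at B3LYP-D3(BJ)/def2-SVP in the gas phase is 8.4 kcal/mol higher than counted from the separated molecules. Keep basis-set superposition in mind: with a double-zeta basis, partners that sit close use each other's basis functions, so the complex and the saddle point both come out a few kcal/mol too low relative to the separated molecules.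

Where does the step lead? The path shows a reaction energy that comes to -51.8 kcal/mol in electronic energy between the minima at the two ends of the path at B3LYP-D3(BJ)/def2-SVP in the gas phase. The step shows a reaction energy that comes to -55.6 kcal/mol in electronic energy between the minima at the two ends of the path at ωB97M-V/def2-TZVP//B3LYP-D3(BJ)/def2-SVP in the gas phase.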